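`C[C@:7]1(c2ncco2)[CH:4]=[CH:3][O:9]1>>C/[C:7](c1ncco1)=[CH:4]/[CH:3]=[O:9]`

`C[C@@:7]1(C(F)F)[CH:4]=[CH:3][O:9]1>>C/[C:7](C(F)F)=[CH:4]/[CH:3]=[O:9]`

Taken from left to right as drawn, the one reaction is a four-electron ring opening of a 2H-oxete and so is the other.

Both reactions share one reacting framework, the atoms C7, C4, C3 and O9, with a methyl group on C7 on each side of the arrow. The left-hand side of the oxazol-2-yl member and of the difluoromethyl member is a four-membered ring of three carbons and one oxygen, with one carbon-carbon double bond in it. The right-hand side of each is an open chain that ends in an aldehyde. In both members O9-C7 breaks, and with it the ring is gone. C3-C4, the double bond of the ring, drops to a single bond. C4-C7 rises to a double bond, and O9-C3 rises to a double bond, the carbonyl of the aldehyde. The one group that is changed stands on C7: an oxazol-2-yl group in the oxazol-2-yl member, a difluoromethyl group in the difluoromethyl member. It therefore sits directly on an atom whose bonds change, on both sides of the arrow. On the left-hand side C7 is a ring carbon and a stereocentre, and this group is one of its four single-bonded neighbours, beside O9 and C4. On the right-hand side C7 is an alkene carbon that bears the group.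

The four reaction energies are computed at B3LYP-D3(BJ)/def2-SVP for the gas phase; the structures of reactants and products were optimised once, at B3LYP-D3(BJ)/def2-SVP, and their harmonic frequencies come from that level too; right-hand side less left-hand side, taken between the reactant and the product, each at its lowest located minimum: that is either member's reaction energy; lower means more negative or less positive, and a lower member is named only where the two differ by more than 1.0 kcal/mol; in the free energies the temperature is 298.15 K and each molecule is an ideal gas at 1 atm.

The reaction energies in electronic energy are -31.4 kcal/mol (the oxazol-2-yl member) and -24.9 kcal/mol (the difluoromethyl member); the two differ by 6.5 kcal/mol, with the oxazol-2-yl member the lower.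

The oxazol-2-yl member's reaction energy in free energy amounts to -32.4 kcal/mol, the difluoromethyl member's to -26.5 kcal/mol; the two differ by 5.9 kcal/mol, with the oxazol-2-yl member the lower.

Subtracting the oxazol-2-yl member's reaction energy from the difluoromethyl member's gives the energy of a formal exchange: the difluoromethyl member's reaction forwards, the oxazol-2-yl member's backwards.

The shifts from electronic energy to free energy are -1.0 kcal/mol (the oxazol-2-yl member) and -1.6 kcal/mol (the difluoromethyl member); the difference was +6.5 kcal/mol and becomes +5.9 kcal/mol: a change of 0.6 kcal/mol.

From 264 reactions of this class 368 pairs were formed and counted: 0.4 kcal/mol is the median size of a difference's change, 1.4 kcal/mol that of a reaction energy's shift; in eight pairs out of ten the change is 0.7 kcal/mol or less; of 303 pairs with a lower member in electronic energy, that member is still the lower in free energy in 290, the other one in none, and the call is too close in 13; this pair is part of that count.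

Looking ahead to the next pair of this class, carry the difference in electronic energy over unchanged; eight times out of ten the difference in free energy lies within 0.7 kcal/mol of that; the lower member stays the lower in 290 of 303 pairs that can be ranked; one reaction energy alone shifts by 1.4 kcal/mol in the median, at least double the 0.4 kcal/mol of a difference; the 0.7 kcal/mol reflects how the differences scatter, not how accurate the harmonic treatment is.

This pair: a change of 0.6 kcal/mol in the difference, within the 0.7 kcal/mol that covers eight pairs in ten; and the oxazol-2-yl member keeps the lower reaction energy from electronic energy to free energy.

How often such an estimate holds was counted on some computed cases of the class; for further cases it may hold less often.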